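The groups at the reacting atoms can be read off the drawn reaction: `[CH:8]#[N+:3][CH2-:9].CC(C)C(=O)[CH:6]=[CH2:5]>>CC(C)C(=O)[C@H:6]1[CH:8]=[N:3][CH2:9][CH2:5]1`. The step drawn here, read from left to right, is a 1,3-dipolar cycloaddition of a nitrile ylide to an alkene. In the ylide, N3 carries the formal positive charge and stands between two carbons: C8, a terminal carbon with one hydrogen, and C9, a methylene end with the formal negative charge. In the alkene, C5 is a terminal methylene carbon, double-bonded to C6. C6 carries one hydrogen and a ketone carbonyl group, whose other substituent is an isopropyl group. Two bonds form. C8-C6 forms between the terminal carbon of the ylide and the alkene carbon that bears the carbonyl group, and C9-C5 forms between the methylene end of the ylide and the methylene end of the alkene. Both new bonds are drawn as carbon-carbon single bonds. C6-C5 drops to a single bond. The carbon-nitrogen triple bond of the ylide appears as a carbon-nitrogen double bond in the product. No pair of atoms is parted in the drawing. The formal charges on N3 and C9 are absent from the product, which is one neutral molecule. Its skeleton is a five-membered ring holding one nitrogen atom. The ketone carbonyl group stands on C6, drawn as a stereocentre with a defined configuration. Energies, geometries and harmonic frequencies alike come from B3LYP-D3(BJ)/def2-SVP, gas phase; the class is one in which two molecules become one; for both reaction energies the reactant side's energy is taken off the product side's: a difference between the separate, relaxed molecules of the two sides. For this step the calculation gives a reaction energy of -69.3 kcal/mol in electronic energy and of -62.9 kcal/mol with zero-point energy: its correction is +6.4 kcal/mol. Every vibration keeps some energy even at absolute zero, its zero-point energy; two molecules end as one, so free motion has turned into further vibrations, and the product side holds more zero-point energy. Taking every class together, over 22,029 computed steps in which two molecules become one, none larger than 28 non-hydrogen atoms, the middle one of the corrections is +4.5 kcal/mol; four in five stay between +3.4 kcal/mol and +5.6 kcal/mol; so a step of no known class is estimated by its electronic reaction energy plus 4.5 kcal/mol, with 1.1 kcal/mol as the margin. That count is mostly of cycloadditions, though, and a whole class of any kind can lie outside its margin. Narrowed to this class (262 counted steps) the median correction is +6.1 kcal/mol and four in five fall between +5.6 kcal/mol and +6.6 kcal/mol; this step's own correction lies inside that range. The finer rule puts the reaction energy with zero-point energy of a further step of the class at its electronic reaction energy plus 6.1 kcal/mol, margin 0.5 kcal/mol, as far as that range reaches from the median; what the margin covers is the correction's spread, not the error of a reaction energy. On this step, by the count of molecules alone, -69.3 kcal/mol plus 4.5 kcal/mol gives -64.8 kcal/mol, 1.9 kcal/mol from the computed -62.9 kcal/mol: outside the count's margin of 1.1 kcal/mol. With the class's median instead, -69.3 kcal/mol plus 6.1 kcal/mol makes -63.2 kcal/mol, 0.3 kcal/mol away from the computed -62.9 kcal/mol, inside the class's margin of 0.5 kcal/mol; of the two the class's rule lands nearer.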